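Let us begin with what the forecaster could see. It had the structures, the bonds that change, the level, the medium and the question. It had no number from the calculation. You start from the same place, so look at the reaction as drawn: `O=c1o[cH:5][cH:8][cH:2][c:6]1Cl.C[C:9]#[C:4]Br>>C[C:9]1=[C:4](Br)[C@H:5]2OC(=O)[C@:6]1(Cl)[CH:2]=[CH:8]2`. As drawn, from left to right, this step is a Diels-Alder reaction of a 2-pyrone with an alkyne. Partner A is `O=c1o[cH:5][cH:8][cH:2][c:6]1Cl`, which bears C2, C5, C6 and C8, and partner B is `C[C:9]#[C:4]Br`, which bears C4 and C9.

What can you read off the drawing? C5 is the ring carbon next to the ring oxygen, and it carries a hydrogen. C6 carries the chlorine and is bonded to the carbonyl carbon. In the other molecule, C4 carries the bromine and C9 carries the methyl group. Two bonds form, C6-C9 and C5-C4, and the ring oxygen and the carbonyl carbon end up as a bridge between C5 and C6.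

How high should the barrier be? The forecaster reasoned that pulling the ends of the delocalized ring toward the triple bond would cost conjugation. It reasoned that a triple bond would also be hard to bend toward the ring. The forecaster thought that the chlorine and the carbonyl group would leave no strong polarization to lower the barrier. Those considerations were expected to fix its estimate.

And the two new bonds? The forecaster argued that C6 would resist pyramidalization, since it carries chlorine and is bonded to the carbonyl carbon. It expected the joining of C6 and C9, two substituted ends, to be the harder part. It expected C6-C9 to be the longer distance at the transition state. C5-C4 should be the shorter one.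

What should the transition state look like? The forecaster pictured both new bonds as still stretched and the pi systems as only partly disrupted. It concluded that the transition state would be central.

Now to the calculation, where you need one convention: unless something else is named, an energy here is an electronic energy at ωB97M-V/def2-TZVP on geometries from B3LYP-D3(BJ)/def2-SVP in the gas phase, and a barrier is counted from the separated molecules. How high is the climb? The geometry method on its own offers a barrier of 16.2 kcal/mol in electronic energy above the separated molecules at B3LYP-D3(BJ)/def2-SVP in the gas phase. The barrier to carry forward is a barrier of 21.7 kcal/mol in electronic energy above the separated molecules at ωB97M-V/def2-TZVP//B3LYP-D3(BJ)/def2-SVP in the gas phase. The blind forecast of 27.0 kcal/mol for the barrier in electronic energy above the separated molecules at ωB97M-V/def2-TZVP//B3LYP-D3(BJ)/def2-SVP in the gas phase lies 5.3 kcal/mol over the calculated value.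

Where does the path end in energy? It ends with a reaction energy of -43.3 kcal/mol in electronic energy between the separate, relaxed molecules of the two sides at ωB97M-V/def2-TZVP//B3LYP-D3(BJ)/def2-SVP in the gas phase.

What does the climb consist of at the saddle point? Deforming the partners costs energy: the electronic distortion energy of partner B at B3LYP-D3(BJ)/def2-SVP in the gas phase, 16.1 kcal/mol, is smaller than that of partner A, 18.0 kcal/mol. Against that stands an electronic interaction energy of -17.8 kcal/mol between the two distorted partners at the transition state at B3LYP-D3(BJ)/def2-SVP in the gas phase. And the frontier orbitals? The gap from the HOMO of partner A to the LUMO of partner B at B3LYP-D3(BJ)/def2-SVP, 7.0 eV, is larger than the gap from the HOMO of partner B to the LUMO of partner A at B3LYP-D3(BJ)/def2-SVP, 4.8 eV.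

Now look at the geometry of the saddle point, one new bond at a time. The optimised structure has C6-C9 at 2.57 Å at the transition state. The forecast of 2.45 Å for C6-C9 is 0.12 Å shorter than the calculated value and counts as a hit.

Turn to the second new bond, where the calculation shows C5-C4 at 2.05 Å. The forecast of 2.15 Å for C5-C4 is 0.10 Å longer than the calculated value and counts as a hit.

For scale, the path closes with C6-C9 at 1.55 Å at the product end of the path and C5-C4 at 1.52 Å.

To go from distances to bonding, you need a definition: charges are IAO charges and bond orders are Wiberg bond orders in the IAO basis, at B3LYP-D3(BJ)/def2-SVP. At the saddle point the two new bonds show a bond order of 0.21 for C6-C9 at the transition state and a bond order of 0.42 for C5-C4. What about the bonds already there? The triple bond of partner B shows a bond order of 2.36 for C9-C4. The ring of partner A shows a bond order of 1.45 for C2-C8, a bond order of 1.41 for C6-C2 and a bond order of 1.32 for C8-C5.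

How far have the new bonds come? C6-C9 has covered 22% of the way to its product bond order. Beside it, C5-C4 has covered 42% of the way to its product bond order. On average the two forming bonds stand at 32% of their change in bond order. The pair has a synchronicity of 0.68 at the transition state. The path runs in one stage. The blind forecast that the transition state would be central does not hold: the saddle point is early.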